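`CC[N+:1](=[CH2:4])[O-:6].FC(F)[C:5]#[CH:2]>>CC[N:1]1[CH2:4][C:5](C(F)F)=[CH:2][O:6]1`

`c1ccc([N+:1](=[CH2:4])[O-:6])cc1.FC(F)[C:5]#[CH:2]>>FC(F)[C:5]1=[CH:2][O:6][N:1](c2ccccc2)[CH2:4]1`

One class holds both reactions shown: taken from left to right as drawn, either one is a 1,3-dipolar cycloaddition of a nitrone to an alkyne.

The single change between the two reactions is the group on N1: the ethyl member has an ethyl group there, the phenyl member a phenyl group. The left-hand side of each reaction holds two separate molecules. One is the nitrone, in which N1 bears a formal positive charge, O6 bears a formal negative charge, and N1 is double-bonded to the methylene carbon C4. The other is the alkyne, with a triple bond between C5 and C2, a difluoromethyl group on C5 and a hydrogen on C2. The right-hand side holds one molecule without formal charges, with a five-membered ring of N1, C4, C5, C2 and O6. Two bonds are new on that side: C4-C5 forms, and O6-C2 forms. No pair of atoms bonded on the left-hand side has lost its bond on the right-hand side, but two bonds have a changed drawn order: C4-N1 drops to a single bond, and C5-C2 is a double bond in the ring. On both sides the changed group stands directly on N1, an atom whose bonds change.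

What is compared throughout is the electronic reaction energy at B3LYP-D3(BJ)/def2-SVP; the four numbers rest on the structures optimised in the gas phase; a difference of 1.0 kcal/mol or less is too close to call; above that, the lower reaction energy is the more negative or less positive one; one definition serves both members: right-hand side less left-hand side, taken between the separate, relaxed molecules of the two sides.

In the gas phase the reaction energy of the ethyl member is -56.0 kcal/mol and that of the phenyl member -60.4 kcal/mol: the phenyl member is lower in reaction energy by 4.4 kcal/mol.

In a conductor-like polarizable continuum model of toluene, -53.8 kcal/mol is computed as the reaction energy of the ethyl member, -58.3 kcal/mol as that of the phenyl member, so that the phenyl member lies 4.5 kcal/mol lower.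

The phenyl member's reaction energy less the ethyl member's equals the energy of an exchange on paper, in which the phenyl member's reaction runs forwards and the ethyl member's backwards.

As the medium changes, the ethyl member's reaction energy shifts by +2.2 kcal/mol, the phenyl member's by +2.1 kcal/mol; with its sign, the difference is -4.4 kcal/mol before and -4.5 kcal/mol after the change, 0.1 kcal/mol apart.

For this class the count runs over 301 pairs, which draw on 307 reactions: by size, reaction energies shift by 2.9 kcal/mol in the median and differences change by 0.2 kcal/mol; eight in ten differences change by no more than 0.5 kcal/mol; of 193 pairs with a lower member in the gas phase, that member is still the lower in the conductor-like model of toluene in 183, the other one in none, and the call is too close in 10; this pair was itself counted.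

For a pair of the class that was not counted, estimate the difference in the conductor-like model of toluene by the one in the gas phase; eight times out of ten the two lie within 0.5 kcal/mol; the lower member stays the lower in 183 of 193 pairs that can be ranked; the 0.2 kcal/mol of a difference compares with 2.9 kcal/mol for a reaction energy on its own: at least double; whether the continuum model is right in itself, these counts do not say.

In this pair the difference changes by 0.1 kcal/mol, within the rule's 0.5 kcal/mol; and the phenyl member keeps the lower reaction energy from the gas phase to the conductor-like model of toluene.

How often such an estimate holds was counted on some computed cases of the class; for further cases it may hold less often.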